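`CO[B:9](OC)[CH2:3]/[CH:4]=[CH:2]\C.FC(F)(F)[CH:5]=[O:1]`

Start with a ring of six atoms: B9, C3, C4, C2, C5 and O1. Each bond drawn as forming or breaking in this step lies on that ring. Here is the reaction as drawn, with the labels on the atoms: `CO[B:9](OC)[CH2:3]/[CH:4]=[CH:2]\C.FC(F)(F)[CH:5]=[O:1]>>CO[B:9](OC)[O:1][C@H:5](C(F)(F)F)[C@H:2](C)[CH:4]=[CH2:3]`. The step drawn here, read from left to right, is an allylboration of an aldehyde.

Read the structures with me. In one partner, B9 carries two methoxy groups and is bonded to the methylene carbon C3. C3 is joined to C4, C4 is double-bonded to C2, and C2 bears a methyl group. In the other partner, C5 carries the trifluoromethyl group and a hydrogen and is double-bonded to O1.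

Now turn to the right-hand side. You find two new bonds, C2-C5 and B9-O1, and one bond is lost, C3-B9. C2-C4 drops to a single bond, C4-C3 rises to a double bond, and O1-C5 drops to a single bond. B9 is now bonded to three oxygen atoms: O1 and those of the two methoxy groups. C5 keeps its trifluoromethyl group, C2 keeps its methyl group, and these two carbons are now neighbours. The drawing marks both as stereocentres.

You need two conventions for the numbers ahead. The level is B3LYP-D3(BJ)/def2-SVP in the gas phase and the energies are given in electronic energy, unless something else is named; a barrier is counted from the complex of the two partners. The bond orders are of Wiberg's kind, in the IAO basis and the charges are IAO charges.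

Now walk along the path from the reactant end, with your eye on C2-C5, B9-O1 and C3-B9. 1% into the stretch of the path in which the bonds change, the electronic energy at B3LYP-D3(BJ)/def2-SVP in the gas phase stands at 5.1 kcal/mol above the complex of the two partners; C2-C5 is 2.77 Å long (bond order 0.06), B9-O1 is 2.32 Å long (0.10), C3-B9 is 1.62 Å long (0.90).

Where does the transition state lie? The transition state lies at 45% of the stretch of the path in which the bonds change. What do the bond changes say about its position? Judged by how far the bond changes have come, the transition state is early. At that saddle point, the six atoms of the ring lie roughly as in the boat form of cyclohexane.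

How high is the saddle point? You are looking at a barrier in electronic energy above the complex of the two partners at B3LYP-D3(BJ)/def2-SVP in the gas phase that comes to 14.7 kcal/mol. Beside it stands a barrier in electronic energy above the complex of the two partners at ωB97M-V/def2-TZVP//B3LYP-D3(BJ)/def2-SVP in the gas phase that comes to 18.6 kcal/mol. Along the path the bonds change in one stage.

Stay with C2-C5, B9-O1 and C3-B9 for one more look, near the close of the stretch. 99% into the stretch of the path in which the bonds change, the electronic energy at B3LYP-D3(BJ)/def2-SVP in the gas phase stands at 22.9 kcal/mol below the complex of the two partners; C2-C5 is 1.59 Å long (bond order 0.92), B9-O1 is 1.39 Å long (1.04), C3-B9 is 2.42 Å long (0.09). The point at 99% of that stretch is not the path's end: its energy stands 17.3 kcal/mol above the minimum at the product end of the path. The step as drawn has a -40.2 kcal/mol reaction energy in electronic energy between the minima at the two ends of the path at B3LYP-D3(BJ)/def2-SVP in the gas phase.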